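Notes to self, structures first: `O=S(=O)(c1ccccc1)[CH:6]=[N+:5]=[N-:8].CS[CH:3]=[CH2:7]>>CS[C@@H:3]1[N:8]=[N:5][C@@H:6](S(=O)(=O)c2ccccc2)[CH2:7]1`. On the left, C6 is the diazo carbon. It carries one hydrogen and the phenylsulfonyl group, with the sulfonyl sulfur bonded straight to C6, and N5 and N8 run out from it in a chain with N8 at the end. In the partner, C3 carries one hydrogen and the methylthio group, and C7 is the bare methylene end of the double bond.

As drawn, from left to right, this step is a 1,3-dipolar cycloaddition of a diazo compound to an alkene.

Reading the drawing: C6-C7 forms and N8-C3 forms. C6-N5 drops to a single bond, and C7-C3 drops to a single bond. The product is a ring of five atoms, in the order C3, N8, N5, C6, C7, with C7 as the ring methylene between the carbons that hold the two groups. At the saddle point the reacting atoms also form a ring of five atoms.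

That saddle point and the minima on both sides were optimised at B3LYP-D3(BJ)/def2-SVP in the gas phase, and every other level here is a single point on those structures. How high is the barrier where the structures were found? What do the other two levels give for the same saddle point? How far does each one lie from the first number?

Convention for these notes: what follows is electronic energy at B3LYP-D3(BJ)/def2-SVP in the gas phase wherever nothing else is named, with each barrier counted from the separated molecules. The geometry's own level has a barrier in electronic energy above the separated molecules at B3LYP-D3(BJ)/def2-SVP in the gas phase that comes to 9.0 kcal/mol. Changing to the single points, the calculation has a barrier in electronic energy above the separated molecules at M06-2X/6-31G(d)//B3LYP-D3(BJ)/def2-SVP in the gas phase that comes to 12.3 kcal/mol. Keeping those structures and swapping the basis set yields a barrier in electronic energy above the separated molecules at M06-2X/def2-TZVP//B3LYP-D3(BJ)/def2-SVP in the gas phase that comes to 16.9 kcal/mol.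

Now the other end of the step, the product against the two starting molecules. The geometry's own level has a reaction energy in electronic energy between the separate, relaxed molecules of the two sides at B3LYP-D3(BJ)/def2-SVP in the gas phase that comes to -38.6 kcal/mol. The first single point has a reaction energy in electronic energy between the separate, relaxed molecules of the two sides at M06-2X/6-31G(d)//B3LYP-D3(BJ)/def2-SVP in the gas phase that comes to -46.3 kcal/mol. The second single point has a reaction energy in electronic energy between the separate, relaxed molecules of the two sides at M06-2X/def2-TZVP//B3LYP-D3(BJ)/def2-SVP in the gas phase that comes to -37.3 kcal/mol.

Back to the barrier for the gaps, taking the levels in the same order. Going from B3LYP-D3(BJ)/def2-SVP to M06-2X/6-31G(d)//B3LYP-D3(BJ)/def2-SVP, in electronic energy in the gas phase, raises the barrier, counted from the separated molecules, by 3.3 kcal/mol. For the remaining level, going from B3LYP-D3(BJ)/def2-SVP to M06-2X/def2-TZVP//B3LYP-D3(BJ)/def2-SVP, in electronic energy in the gas phase, raises the barrier, counted from the separated molecules, by 7.9 kcal/mol.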